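`CO[c:9]1[cH:6][cH:8]o[cH:1]1.C[CH:4]=[O:7]>>CO[C:9]1=[CH:6][C@@H:8]2O[C@H:1]1[C@@H:4](C)[O:7]2`

`CO[c:9]1[cH:6][cH:8]o[cH:1]1.CC[CH:4]=[O:7]>>CC[C@H:4]1[C@H:1]2O[C@H:8]([CH:6]=[C:9]2OC)[O:7]1`

As drawn, from left to right, either reaction is a hetero-Diels-Alder reaction of a diene with a heterodienophile.

The single change between the two structures lies on C4, an atom that gains a bond: the methyl member carries a methyl group there, the ethyl member an ethyl group. The heterodienophile of the methyl member is acetaldehyde, that of the ethyl member propanal; in each, C4 is the aldehyde carbon, double-bonded to O7. The diene is the same in both members: a furan carrying a methoxy group on C9, with the ring oxygen between C1 and C8, and with C6 between C8 and C9. Two bonds form in both reactions, C1-C4 and C8-O7, and no bond is drawn as breaking. C4-O7, C1-C9 and C6-C8 each drop to a single bond, and C9-C6 rises to a double bond. At the transition state the reacting atoms form a ring of six atoms, and the shape is exo in both members, with the methyl or ethyl group as the reference group. Each product is a bridged bicycle with C1 and C8 as bridgeheads, joined through the furan oxygen, through C9-C6 and through C4-O7; the methoxy group stays on C9.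

One set of geometries, from the gas phase, serves both media; electronic energy and the level B3LYP-D3(BJ)/def2-SVP hold for every barrier here; the zero of both barriers is the separated molecules; two barriers that lie 1.0 kcal/mol or less apart count as too close to call. For the methyl member the barrier in the gas phase is 19.4 kcal/mol, for the ethyl member it is 20.5 kcal/mol; the methyl member's is the lower by 1.1 kcal/mol. The barriers in a conductor-like polarizable continuum model of acetonitrile are 19.0 kcal/mol for the methyl member and 19.9 kcal/mol for the ethyl member; at 0.9 kcal/mol apart the two are too close to call. The change from the gas phase to the conductor-like model of acetonitrile moves the methyl member's barrier by -0.4 kcal/mol and the ethyl member's by -0.6 kcal/mol; the ethyl member's barrier less the methyl member's makes a gap of +1.1 kcal/mol before the change and of +0.9 kcal/mol after, a move of 0.2 kcal/mol. Among 501 counted pairs that 513 reactions of the class form, barriers move by 0.9 kcal/mol in the median, gaps by 0.6 kcal/mol, each taken without its sign; in eight of ten pairs the gap moves by 1.3 kcal/mol at most; counted over the 350 pairs whose gap is called in the gas phase: the same order in the conductor-like model of acetonitrile in 322, the other order in none, too close to call in 28; the count holds this pair too. Should a further pair of this class come up, the gap in the conductor-like model of acetonitrile is estimated as the gap in the gas phase, plus or minus 1.3 kcal/mol in eight cases of ten; against a gap's 0.6 kcal/mol, a barrier's own median move is 0.9 kcal/mol: more, but not twice as much; what is counted is how the change of medium carries through a pair, not the error of the continuum model. With 0.2 kcal/mol, the move of this pair's gap lies within the 1.3 kcal/mol that eight of ten keep; and the order that is called in the gas phase cannot be called in the conductor-like model of acetonitrile.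

How often such an estimate holds was counted on some computed cases of the class; for further cases it may hold less often.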